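Look at the two furans as drawn, `CS[c:6]1[cH:5][cH:7][cH:4]o1` and `CC[c:6]1[cH:5][cH:7][cH:4]o1`, each meeting the same partner, `[CH2:3]=[CH:8]C(N)=O`. Two new bonds have to form, C6-C3 and C4-C8. C3 is the methylene end of the alkene, and C8 is the alkene carbon that carries the amide group. On the furan, C4 and C6 both stand next to the ring oxygen. C4 bears a hydrogen, while C6 bears the group that is varied, so the change sits right on an atom that gains a bond. That group is methylthio in one member and ethyl in the other.

The forecaster reasoned that a sulfur lone pair on C6 would feed the furan ring and steady the charge building up at C6. It thought an ethyl group would give the ring only weak help. It expected the methylthio member to have the lower barrier. It also expected a definite gap in favour of that member.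

The level is ωB97M-V/def2-TZVP//B3LYP-D3(BJ)/def2-SVP in the gas phase and the energies are given in electronic energy, unless something else is named; a barrier is counted from the separated molecules. On the order of the two barriers, the blind forecast that the methylthio member would have the lower barrier does not hold: the barrier in electronic energy above the separated molecules at ωB97M-V/def2-TZVP//B3LYP-D3(BJ)/def2-SVP in the gas phase for the ethyl member, 17.5 kcal/mol, is lower than that for the methylthio member, 18.7 kcal/mol. The blind forecast of 1.5 kcal/mol for the gap by which the methylthio member would lie below the other, both barriers taken in electronic energy above the separated molecules at ωB97M-V/def2-TZVP//B3LYP-D3(BJ)/def2-SVP in the gas phase, came out 2.7 kcal/mol too large. Read from one member to the other, the barrier in electronic energy above the separated molecules at ωB97M-V/def2-TZVP//B3LYP-D3(BJ)/def2-SVP in the gas phase of the methylthio member lies 1.2 kcal/mol above that of the ethyl member.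

Now the transition states. The varied group sits on C6. The bond to look at from there is C6-C3. Here C6-C3 at the transition state of the ethyl member, 1.98 Å, is shorter than that bond at the transition state of the methylthio member, 2.02 Å. Across the ring oxygen from C6 stands C4, and its new bond is C4-C8. For this one, C4-C8 at the transition state of the methylthio member, 2.21 Å, is shorter than that bond at the transition state of the ethyl member, 2.28 Å. Each member's two distances can also be set against each other. In the ethyl member, C4-C8 at the transition state of the ethyl member, 2.28 Å, is longer than C6-C3, 1.98 Å. In the methylthio member, C4-C8 at the transition state of the methylthio member, 2.21 Å, is longer than C6-C3, 2.02 Å.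

Bond orders are the next thing to read, and the bond orders are of Wiberg's kind, in the IAO basis, at B3LYP-D3(BJ)/def2-SVP. How far have the two new bonds come by the transition state? Here the mean share of their change in bond order that the two forming bonds have made at the transition state of the ethyl member, 45%, and that at the transition state of the methylthio member, 46%, are about the same. How evenly do they grow? The calculation has the synchronicity at the transition state of the ethyl member, 0.81, is smaller than that at the transition state of the methylthio member, 0.87. As for the place of the saddle point on the path, the transition state is central in both members.

The step ends at the oxygen-bridged products, `CS[C@]12C=C[C@H](O1)[C@@H](C(N)=O)C2` and `CC[C@@]12C=C[C@@H](O1)[C@H](C(N)=O)C2`. For the whole step, the reaction energy in electronic energy between the separate, relaxed molecules of the two sides at ωB97M-V/def2-TZVP//B3LYP-D3(BJ)/def2-SVP in the gas phase for the ethyl member, -14.7 kcal/mol, and that for the methylthio member, -15.5 kcal/mol, are about the same. Now the two barriers once more. The barrier in electronic energy above the separated molecules at B3LYP-D3(BJ)/def2-SVP in the gas phase for the ethyl member, 14.4 kcal/mol, and that for the methylthio member, 15.3 kcal/mol, are about the same.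

Does the C4-C8 distance at the transition state go along with the barrier in this pair?

In this pair the lower barrier in electronic energy above the separated molecules at ωB97M-V/def2-TZVP//B3LYP-D3(BJ)/def2-SVP in the gas phase goes with the longer C4-C8 distance at the transition state.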